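`CC(=O)[N:6]=[S@:8](c1ccncc1)[CH2:2][C:1](C)=[CH2:3]`

Three groups sit on sulfur S8 and one on nitrogen N6 in the step `CC(=O)[N:6]=[S@:8](c1ccncc1)[CH2:2][C:1](C)=[CH2:3]>>CC(=O)[N:6]([CH2:3][C:1](C)=[CH2:2])[S:8]c1ccncc1`. The step drawn here, read from left to right, is a [2,3] rearrangement of an allyl sulfilimine to an N-allyl sulfenamide. In the reactant, S8 has a double bond to N6, a single bond to the methylene carbon C2, and a single bond to a pyridine ring, attached through the ring carbon opposite the ring nitrogen. The reactant is drawn with a defined configuration at S8. N6 has two neighbours, S8 and the carbonyl carbon of an acetyl group. C2 bears two hydrogens and is joined to C1. C1 bears a methyl group and has a double bond to C3, a terminal methylene carbon with no bond to a heteroatom. At the ends of this three-carbon chain, C2-S8 breaks and C3-N6 forms. Within the chain, C1-C2 rises to a double bond and C3-C1 drops to a single bond. New in the product is a nitrogen N6 with three neighbours: the acetyl carbon, C3 and S8. S8 now bears only N6 and the pyridine ring, and its bond to nitrogen is drawn single. C2 has become the terminal methylene carbon of the double bond. Reactant and product are isomers, both drawn with no formal charges. Both barriers are electronic energies in the gas phase, counted from the reactant at its lowest located minimum, on geometries from B3LYP-D3(BJ)/def2-SVP. 10.7 kcal/mol at B3LYP-D3(BJ)/def2-SVP, 21.2 kcal/mol at ωB97M-V/def2-TZVP: this step's barrier moves by +10.5 kcal/mol between the two. In its class the 70 steps computed alike have a median move of +10.6 kcal/mol; eight of ten are found in the span from +9.0 kcal/mol to +12.0 kcal/mol: this step lies inside that span. Take the barrier at B3LYP-D3(BJ)/def2-SVP of a next step computed alike and add the median of its class; the barrier at ωB97M-V/def2-TZVP should lie within 1.6 kcal/mol of that: the sum lay that near in eight of ten or more of the steps counted. With no median added, this step's two barriers, 10.7 kcal/mol and 21.2 kcal/mol, are 10.5 kcal/mol apart; the median puts the sum at 21.3 kcal/mol, a distance of 0.1 kcal/mol: within the allowance. This step is one of the 70 steps counted.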